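Which bonds of the step `C[C@@H:5]1[S:9][CH:6]=[C:3]1CC#N>>C/[CH:5]=[C:3](\CC#N)[CH:6]=[S:9]` change, and what stands at its reacting atoms?

The step drawn here, read from left to right, is a four-electron ring opening of a 2H-thiete.

The reactant `C[C@@H:5]1[S:9][CH:6]=[C:3]1CC#N` has a four-membered ring of C3, C5, S9 and C6. C5 is a stereocentre: beside its ring bonds to S9 and C3 it carries a methyl group and a hydrogen. C3 carries a cyanomethyl group and is joined to C6 by the ring's double bond. C6 carries one hydrogen, and S9 carries no group at all. S9-C5 breaks. S9-C6 rises to a double bond, C3-C5 rises to a double bond, and C6-C3 drops to a single bond. The product `C/[CH:5]=[C:3](/[CH:6]=[S:9])CC#N` is an open chain with S9 at a terminal position, and C5 is no longer a stereocentre.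

Every structure stays as optimised in the gas phase; a solvent model changes the energy alone; barriers are heights above the reactant at its lowest located minimum; every barrier here is an electronic energy at B3LYP-D3(BJ)/def2-SVP. In the gas phase this step's barrier is 21.7 kcal/mol; in a conductor-like polarizable continuum model of toluene it is 21.1 kcal/mol; the shift with the change of medium is -0.6 kcal/mol. In the class as counted, 106 steps, the same change of medium shifts the barrier by -0.6 kcal/mol in the median, and by -1.1 kcal/mol to -0.1 kcal/mol in eight of ten; this step is one of the counted; it lies within that span. Turning to a further step of this class, its barrier in the gas phase less 0.6 kcal/mol stands for the one in the conductor-like model of toluene; the margin on that is 0.5 kcal/mol, the span's greatest distance from the median; that margin is on the change of medium alone; more than half of the median shift is margin here (0.5 kcal/mol of 0.6 kcal/mol): the direction carries to a further step, the size much less so. Put to this step, the rule gives 21.7 kcal/mol less 0.6 kcal/mol, or 21.1 kcal/mol: to the tenth the barrier computed in the conductor-like model of toluene; with nothing taken off the gap would be 0.6 kcal/mol.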